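`C[C:1]1(C)[S:2][CH:5]=[CH:6][CH:7]=[C:3]1C(=O)C(F)(F)F>>C[C:1](C)=[C:3](C(=O)C(F)(F)F)/[CH:7]=[CH:6]\[CH:5]=[S:2]`

`C[C:1]1(C)[CH:3]=[CH:7][CH:6]=[CH:5][S:2]1>>C[C:1](C)=[CH:3]/[CH:7]=[CH:6]\[CH:5]=[S:2]`

Taken from left to right as drawn, the one reaction is a six-electron ring opening of a 2H-thiopyran, in which the bond from sulfur to the saturated ring carbon breaks, to an open-chain thiocarbonyl compound with a cis middle double bond and so is the other.

One thing separates the two drawings: C3 carries a trifluoroacetyl group in the trifluoroacetyl member and a plain hydrogen in the hydrogen member. On the left-hand side of each stands a six-membered ring of sulfur and five carbons, with S2 bonded to C1 and C5, two methyl groups on C1, and double bonds at C3-C7 and C6-C5. On the right-hand side of each stands an open chain, with the two methyl groups on C1 at one end and a thiocarbonyl sulfur, S2 on C5, at the other. S2-C1 breaks, and that opens the ring. S2-C5, C1-C3 and C7-C6 each rise to a double bond. C3-C7 and C6-C5 each drop to a single bond. The changed group stands on C3 on both sides, directly on an atom whose bonds change. On the left-hand side, C3 is next to C1, the carbon that holds S2-C1, and two bonds from S2. On the right-hand side, C3 is the inner carbon of the new double bond to C1.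

What is compared throughout is the electronic reaction energy in the gas phase; a difference of 1.0 kcal/mol or less is too close to call; above that, the lower reaction energy is the more negative or less positive one; the same structures, those optimised at B3LYP-D3(BJ)/def2-SVP, are used at both levels; one definition serves both members: right-hand side less left-hand side, taken between the reactant and the product, each at its lowest located minimum.

At B3LYP-D3(BJ)/def2-SVP the trifluoroacetyl member shows a reaction energy of 20.0 kcal/mol, the hydrogen member one of 10.9 kcal/mol: a difference of 9.1 kcal/mol, and the hydrogen member lies lower.

At B3LYP-D3(BJ)/def2-TZVP the reaction energy of the trifluoroacetyl member is 19.4 kcal/mol and that of the hydrogen member 10.0 kcal/mol, so that the hydrogen member lies 9.4 kcal/mol lower.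

On paper, the hydrogen member's reaction forwards and the trifluoroacetyl member's backwards add up to an exchange, whose energy is the hydrogen member's reaction energy less the trifluoroacetyl member's.

As the level changes, the trifluoroacetyl member's reaction energy shifts by -0.6 kcal/mol, the hydrogen member's by -0.9 kcal/mol; the difference reads -9.1 kcal/mol at B3LYP-D3(BJ)/def2-SVP and -9.4 kcal/mol at B3LYP-D3(BJ)/def2-TZVP and so changes by 0.3 kcal/mol.

The count for this class covers 263 pairs built from 242 reactions: signs aside, the median is 0.6 kcal/mol for a reaction energy's shift and 0.4 kcal/mol for a difference's change, and 0.7 kcal/mol bounds the change in eight pairs out of ten; 222 pairs can be ranked at B3LYP-D3(BJ)/def2-SVP, and at B3LYP-D3(BJ)/def2-TZVP the ranking is unchanged in 216, reversed in none and lost, as too close, in 6; this pair was itself counted.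

For one more pair from the class, take the difference as it stands at B3LYP-D3(BJ)/def2-SVP and use that value at B3LYP-D3(BJ)/def2-TZVP: eight pairs out of ten stay within 0.7 kcal/mol; in 216 of the 222 ranked pairs the lower member stays the same; for a single reaction energy the median shift is 0.6 kcal/mol, above the difference's 0.4 kcal/mol yet under two times that; the 0.7 kcal/mol reflects how the differences scatter, not how accurate either level is.

The rule, applied to this pair, misses by 0.3 kcal/mol, within the 0.7 kcal/mol allowed; the hydrogen member stays the lower member, at B3LYP-D3(BJ)/def2-SVP and at B3LYP-D3(BJ)/def2-TZVP.

How often such an estimate holds was counted on some computed cases of the class; for further cases it may hold less often.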